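I start at the reactant end, with the two partners as drawn. The step is `c1ccc([N-:6][N+:8]#[C:5]C2CC2)cc1.[CH2:9]=[O:2]>>c1ccc([N:6]2[N:8]=[C:5](C3CC3)[O:2][CH2:9]2)cc1`. The step drawn here, read from left to right, is a 1,3-dipolar cycloaddition of a nitrile imine to a carbonyl group.

I read the left side atom by atom. A phenyl ring sits on N6. N6 carries a formal negative charge and is bonded to N8. N8 carries a formal positive charge and is joined by a triple bond to C5. C5 bears a cyclopropyl ring. So N6, N8 and C5 form a chain of three atoms, with a formal charge on each nitrogen. The other partner is formaldehyde, with C9 joined to O2 by a double bond. That is the whole left side.

Now the right side. N6, N8, C5, O2 and C9 make a ring of five atoms: two nitrogens, two carbons and one oxygen. The phenyl ring stays on N6. The cyclopropyl ring stays on C5. The formal charges are gone. Now I count what the drawing demands. Two bonds form, C5-O2 and N6-C9. So the oxygen of formaldehyde ends up on C5, and its carbon ends up on the nitrogen that holds the phenyl ring. C5-N8 is drawn triple on the left and double on the right. O2-C9 drops to a single bond. I am done with the drawing.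

Energies and positions along the path are still open, so I fix my terms. Unless something else is named, an energy here is an electronic energy at B3LYP-D3(BJ)/def2-SVP in the gas phase and a barrier is counted from the complex of the two partners. By bond order is meant the Wiberg bond order in the IAO basis, by charge the IAO charge.

I look at two pairs of atoms: C5 with O2, and N6 with C9. The point at 2% of the stretch of the path in which the bonds change has an electronic energy at B3LYP-D3(BJ)/def2-SVP in the gas phase of 2.5 kcal/mol above the complex of the two partners, with 2.65 Å for C5-O2 (bond order 0.04), 2.41 Å for N6-C9 (0.14).

How high does the path go? The calculation gives a barrier of 6.4 kcal/mol above the complex of the two partners, in electronic energy at B3LYP-D3(BJ)/def2-SVP in the gas phase. Next to it I put a barrier of 6.1 kcal/mol above the complex of the two partners, in electronic energy at ωB97M-V/def2-TZVP//B3LYP-D3(BJ)/def2-SVP in the gas phase.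

Where does the transition state lie? 42% of the stretch of the path in which the bonds change lies before the transition state.

How far have the bond changes come there? Judged by how far the bond changes have come at the transition state, 26% on average (under 40% early, over 60% late), the transition state is early; the per cent of the stretch says where it lies on the way, which is another measure.

The path has a single stage.

I turn back to C5-O2 and N6-C9. The point at 74% of the stretch of the path in which the bonds change has an electronic energy at B3LYP-D3(BJ)/def2-SVP in the gas phase of 9.3 kcal/mol below the complex of the two partners, with 1.76 Å for C5-O2 (bond order 0.65), 1.77 Å for N6-C9 (0.74).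

From the point at 74% of that stretch the energy has 37.0 kcal/mol yet to fall to the minimum at the product end of the path. The step has a -46.3 kcal/mol reaction energy between the minima at the two ends of the path, in electronic energy at B3LYP-D3(BJ)/def2-SVP in the gas phase.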